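Two dienes meet the same aldehyde, `[O:2]=[CH:3]c1cccs1`, whose thiophene ring sits on C3. In `[CH2:4]=[CH:9][C:6](=[CH2:5])C` a methyl group stands on C6; in `[CH2:4]=[CH:9][C:6](=[CH2:5])C#N` a cyano group stands on that carbon. Nothing else in the two pairs differs. In the drawn reaction, C5-C3 forms and C4-O2 forms. C6 takes on no new partner, yet it is bonded directly to C5, a carbon that gains a bond. The varied group therefore stands next to a reacting terminus. What can be said before any energy is known, and what does such a claim rest on?

The forecaster reasoned that the diene would donate electrons into the carbonyl of the aldehyde. It expected C5-C3 to form ahead of C4-O2. The forecaster pictured positive charge gathering on C6 at that stage. It expected the methyl group to stabilize that charge. It expected the cyano group to drain the diene and destabilize that carbon. The forecaster concluded that the methyl member would have the lower barrier. It also guessed the size of the gap between the two.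

Unless something else is named, an energy here is an electronic energy at ωB97M-V/def2-TZVP on geometries from B3LYP-D3(BJ)/def2-SVP in the gas phase, and a barrier is counted from the separated molecules. The blind forecast that the methyl member would have the lower barrier holds: the barrier in electronic energy above the separated molecules at ωB97M-V/def2-TZVP//B3LYP-D3(BJ)/def2-SVP in the gas phase for the cyano member, 26.9 kcal/mol, is higher than that for the methyl member, 25.0 kcal/mol. On the size of the gap, the blind forecast of 4.0 kcal/mol for the gap by which the methyl member would lie below the other, both barriers taken in electronic energy above the separated molecules at ωB97M-V/def2-TZVP//B3LYP-D3(BJ)/def2-SVP in the gas phase, came out 2.1 kcal/mol too large. Set directly side by side, the barrier in electronic energy above the separated molecules at ωB97M-V/def2-TZVP//B3LYP-D3(BJ)/def2-SVP in the gas phase of the cyano member lies 1.9 kcal/mol above that of the methyl member.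

What has to be known next is what each transition state looks like. The group sits on C6, and the bond at its neighbour C5 is C5-C3. Bond orders are Wiberg bond orders in the IAO basis, at B3LYP-D3(BJ)/def2-SVP. How far has that bond come, and how evenly do the two forming bonds change? The two members are about the same in the mean share of their change in bond order that the two forming bonds have made, the share of its change in bond order that C5-C3 has made and the synchronicity, all at the transition state.

That leaves C4-O2, the bond that closes onto the oxygen at the other end of the diene. C4-O2 has made 41% of its change in bond order at the transition state of the methyl member, and C4-O2 has made 46% of its change in bond order at the transition state of the cyano member. Do the two forming bonds stand abreast in the cyano member? C4-O2 and C5-C3 are about equally far along at the transition state of the cyano member.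

Where on the path does each saddle point stand? The transition state is central in both members. And what of the end of the step? The reaction energy in electronic energy between the separate, relaxed molecules of the two sides at ωB97M-V/def2-TZVP//B3LYP-D3(BJ)/def2-SVP in the gas phase for the methyl member, -23.0 kcal/mol, and that for the cyano member, -23.7 kcal/mol, are about the same.

One check remains: does the ordering of the barriers depend on the method used for the energies? The barrier in electronic energy above the separated molecules at B3LYP-D3(BJ)/def2-SVP in the gas phase for the cyano member, 20.9 kcal/mol, is higher than that for the methyl member, 19.6 kcal/mol.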